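Take the reaction as drawn, and begin with the groups on the reacting atoms: `CO[CH:1]=[C:9]=O.C[C:2](C)=[C:4]=O>>CO[C@@H:1]1[C:9](=O)[C:2](C)(C)[C:4]1=O`. What sits on the left-hand side? You have two separate molecules, each with a chain of two carbons and one oxygen joined by double bonds. In `CO[CH:1]=[C:9]=O`, the end carbon C1 carries a methoxy group and one hydrogen, and the central carbon C9 carries the oxygen of the chain. In `C[C:2](C)=[C:4]=O`, the end carbon C2 carries two methyl groups and no hydrogen, and the central carbon C4 carries the oxygen of the chain. As drawn, from left to right, this step is a [2+2] cycloaddition of two ketenes to a cyclobutane-1,3-dione.

And the right-hand side? You now have one molecule, `CO[CH:1]1[C:9](=O)[C:2](C)(C)[C:4]1=O`, built on a four-membered ring of carbon atoms. Which bonds are new? C1-C4 forms, and C9-C2 forms. Each new bond joins the end carbon of one reactant to the central carbon of the other. The ring atoms run in the order C1, C9, C2, C4, with the two end carbons of the reactants opposite each other. What has become of the carbon-carbon double bonds of the reactants? C1-C9 drops to a single bond, and C2-C4 drops to a single bond. Neither pair of atoms comes apart.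

The class is one in which two molecules become one; both reaction energies are taken between the separate, relaxed molecules of the two sides, the reactant side's energy being taken off the product side's; a single level serves throughout, B3LYP-D3(BJ)/def2-SVP in the gas phase, for geometries and harmonic frequencies too. This step's reaction energy: -35.9 kcal/mol in electronic energy, -32.5 kcal/mol with zero-point energy; the correction is +3.4 kcal/mol. The correction is a change in zero-point energy, the energy that every vibration keeps even at absolute zero: one molecule made from two has more vibrations than the two had together. Leaving the class aside and counting all 22,029 computed steps in which two molecules become one, none larger than 28 non-hydrogen atoms, the corrections centre on a median of +4.5 kcal/mol, with four in five between +3.4 kcal/mol and +5.6 kcal/mol; a step of an unknown class can go by this: add 4.5 kcal/mol to its electronic reaction energy, give or take 1.1 kcal/mol. That margin comes from the classes counted, most of them cycloadditions, and holds less often outside them. The 52 steps counted for this class have their median correction at +3.4 kcal/mol, and four in five of the corrections lie between +3.2 kcal/mol and +3.7 kcal/mol; this step lies inside that range. The finer rule puts the reaction energy with zero-point energy of a further step of the class at its electronic reaction energy plus 3.4 kcal/mol, margin 0.3 kcal/mol, that range's farthest reach from its median; neither margin says how accurate a reaction energy is at this level: each measures the spread of the correction. For this step the coarser estimate is -31.4 kcal/mol, the computed value -32.5 kcal/mol: 1.1 kcal/mol away, inside the coarser rule's margin of 1.1 kcal/mol. With the class's median, -35.9 kcal/mol plus 3.4 kcal/mol, the estimate for this step, -32.5 kcal/mol, meets the computed value to the tenth; on this step the class's rule is the closer of the two.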